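`CC(=O)[C:7]#[N+:8][O-:5].CC(C)[C:9]#[CH:6]`

The acetyl group sits on C7 of `CC(=O)[C:7]#[N+:8][O-:5]`, with its carbonyl carbon bonded directly to C7, and the isopropyl group sits on C9 of `CC(C)[C:9]#[CH:6]`. The reaction as drawn is `CC(=O)[C:7]#[N+:8][O-:5].CC(C)[C:9]#[CH:6]>>CC(=O)[c:7]1[n:8][o:5][cH:6][c:9]1C(C)C`. The step drawn here, read from left to right, is a 1,3-dipolar cycloaddition of a nitrile oxide to an alkyne.

What are the two molecules on the left? In the nitrile oxide, C7 is triply bonded to N8, which carries a positive formal charge, and N8 is singly bonded to O5, which carries a negative formal charge. In the alkyne, C9 is triply bonded to C6, and C6 carries one hydrogen.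

What stands on the right? The one product, `CC(=O)[c:7]1[n:8][o:5][cH:6][c:9]1C(C)C`, holds a ring of five atoms and carries no formal charges. The ring runs from O5 to N8, C7, C9 and C6, and closes back on O5.

Which bonds are new? C7-C9 forms and joins the carbon bearing the acetyl group to the carbon bearing the isopropyl group. O5-C6 forms and joins the oxygen to the carbon bearing the hydrogen.

Which bonds are gone? The triple bond of the nitrile oxide and the triple bond of the alkyne are gone, and each pair of atoms they joined stays linked as a bond of the ring.

The energies are electronic, in the gas phase; the two levels differ in how the energy is computed, not in the structures: the geometries are those of B3LYP-D3(BJ)/def2-SVP; a reaction energy is the difference between the separate, relaxed molecules of the two sides. This step's reaction energy is -77.0 kcal/mol at B3LYP/def2-SVP and -84.2 kcal/mol at B3LYP-D3(BJ)/def2-SVP; the shift is -7.2 kcal/mol. In this class, with 231 steps counted, shifts run from -8.5 kcal/mol to -5.4 kcal/mol in eight cases of ten, with a median of -7.0 kcal/mol; this step is among those counted and lies inside that span. As to a further step of the class, the reaction energy at B3LYP-D3(BJ)/def2-SVP is estimated as the one at B3LYP/def2-SVP less 7.0 kcal/mol, usually to within 1.6 kcal/mol (how far that span reaches from its median); the margin is on the shift between the two levels alone, not on how accurate either level is. Applied to this step, the rule turns -77.0 kcal/mol into -84.0 kcal/mol (less 7.0 kcal/mol); the value computed at B3LYP-D3(BJ)/def2-SVP is -84.2 kcal/mol, a gap of 0.2 kcal/mol, inside the margin.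

How often such an estimate holds was counted on some computed cases of the class; for further cases it may hold less often.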